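`CC[CH2:6][NH:5][CH:7]=[O:8]`

Two bonds have to be dealt with before anything else: C6-O8 forms and C6-N5 breaks. In `CC[CH2:6][NH:5][CH:7]=[O:8]` the propyl carbon C6 is attached to N5, and N5 is attached to the formyl carbon C7, which carries O8 through a double bond. In `[H]/[N:5]=[CH:7]/[O:8][CH2:6]CC` the same carbon C6 is attached to O8. The drawn structures show two further changes. N5-C7 rises to a double bond. C7-O8 drops to a single bond. N5 keeps its hydrogen on both sides.

What does the propyl group pass through on its way from nitrogen to oxygen? At the saddle point the reacting atoms C6, N5, C7 and O8 form a ring of four atoms.

How high is that point, and counted from where? A convention has to be fixed at this stage: what follows is electronic energy at B3LYP-D3(BJ)/def2-SVP in the gas phase wherever nothing else is named, with each barrier counted from the minimum at the reactant end of the path. On the geometry's own terms the step shows a 70.8 kcal/mol barrier in electronic energy above the minimum at the reactant end of the path at B3LYP-D3(BJ)/def2-SVP in the gas phase. And where does the path end? The product side gives an 18.9 kcal/mol reaction energy in electronic energy between the minima at the two ends of the path at B3LYP-D3(BJ)/def2-SVP in the gas phase.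

A sceptic now asks what this number owes to the way it was obtained. What does the dispersion term contribute? Single points with that term taken out give a 71.5 kcal/mol barrier in electronic energy above the minimum at the reactant end of the path at B3LYP/def2-SVP//B3LYP-D3(BJ)/def2-SVP in the gas phase. For the size of the effect, at B3LYP-D3(BJ)/def2-SVP, in electronic energy, the D3(BJ) dispersion term moves the barrier, counted from the minimum at the reactant end of the path, by 0.6 kcal/mol, which counts as about the same. The reaction energy is asked of the same single points, and they return an 18.8 kcal/mol reaction energy in electronic energy between the minima at the two ends of the path at B3LYP/def2-SVP//B3LYP-D3(BJ)/def2-SVP in the gas phase.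

What does the remaining level say of the same structures? Single points there yield a 75.8 kcal/mol barrier in electronic energy above the minimum at the reactant end of the path at M06-2X/def2-TZVP//B3LYP-D3(BJ)/def2-SVP in the gas phase. The end of the path comes with a 15.9 kcal/mol reaction energy in electronic energy between the minima at the two ends of the path at M06-2X/def2-TZVP//B3LYP-D3(BJ)/def2-SVP in the gas phase. As for the shift in the barrier, set against B3LYP-D3(BJ)/def2-SVP, M06-2X/def2-TZVP//B3LYP-D3(BJ)/def2-SVP raises the barrier, counted from the minimum at the reactant end of the path, by 5.0 kcal/mol, both in electronic energy in the gas phase.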